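The forecaster's first thought on seeing `c1ccc([N-:6][N+:2]#[CH:1])cc1.C[C:5]#[C:9]C(F)(F)F>>C[c:5]1[cH:1][n:2][n:6](-c2ccccc2)[c:9]1C(F)(F)F` was of the ring on the right-hand side. You can trace that ring yourself. The step drawn here, read from left to right, is a 1,3-dipolar cycloaddition of a nitrile imine to an alkyne. Partner A is `[CH:1]#[N+:2][N-:6]c1ccccc1`, which bears C1, N2 and N6, and partner B is `C[C:5]#[C:9]C(F)(F)F`, which bears C5 and C9. Now count with me: C1, N2 and N6 come from partner A, C5 and C9 from partner B, and that makes five ring atoms in the product. Which bonds must form to close the ring? C1-C5 forms, and N6-C9 forms. Keep the substituents in view as well: the phenyl ring is bonded to N6, the methyl group to C5 and the trifluoromethyl group to C9.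

What could somebody with only these drawings say about the transition state? The forecaster reasoned that closing this ring should be strongly exergonic. It concluded that the transition state should be early, with both forming bonds still long. And how long would each one be? The forecaster assumed that the carbon end of the dipole would be the more nucleophilic terminus. It expected the trifluoromethyl group to make the alkyne electron-poor and to direct that carbon toward C5, so C1-C5 should be the shorter of the two forming bonds. What about the height of the barrier? The forecaster judged that a reactive dipole paired with this alkyne would keep the electronic part of the barrier down. It reasoned that the loss of translational and rotational entropy would be the main cost of bringing two molecules together.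

Now open the calculation, and begin at the saddle point. The optimised structure has C1-C5 measuring 2.29 Å at the transition state. The forecast of 2.20 Å for C1-C5 was 0.09 Å too short, which counts as a hit. Turn to the nitrogen end of the new ring, where the saddle point has N6-C9 measuring 2.48 Å. The forecast of 2.45 Å for N6-C9 was 0.03 Å too short, which counts as a hit. For scale, the finished ring has C1-C5 measuring 1.42 Å at the product end of the path and N6-C9 measuring 1.38 Å.

How far have the bonds come by then? By bond order is meant the Wiberg bond order in the IAO basis, at B3LYP-D3(BJ)/def2-SVP. At the saddle point you find C1-C5 with a bond order of 0.23 at the transition state and N6-C9 with a bond order of 0.16. Inside the two partners you find N2-N6 with a bond order of 1.47, C1-N2 with a bond order of 2.11 and C5-C9 with a bond order of 2.55. C1-C5 has covered 17% of the way to its product bond order, and N6-C9 has covered 13% of the way to its product bond order. On average the two forming bonds stand at 15% of their change in bond order. The blind forecast that the transition state would be early holds: the saddle point is early.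

What remains is the energy. Unless something else is named, an energy here is a free energy (harmonic, 1 M) at ωB97M-V/def2-TZVP on geometries from B3LYP-D3(BJ)/def2-SVP in the gas phase and a barrier is counted from the separated molecules. Ring closure comes with a reaction energy that comes to -90.0 kcal/mol in free energy (harmonic, 1 M) between the separate, relaxed molecules of the two sides at ωB97M-V/def2-TZVP//B3LYP-D3(BJ)/def2-SVP in the gas phase. Next, look at the frontier orbitals of the separated partners: the gap from the HOMO of partner B to the LUMO of partner A at B3LYP-D3(BJ)/def2-SVP, 6.7 eV, is larger than the gap from the HOMO of partner A to the LUMO of partner B at B3LYP-D3(BJ)/def2-SVP, 6.0 eV. What does it cost to bring the partners into their saddle-point shapes? The 8.8 kcal/mol of electronic energy to distort partner A, the 7.9 kcal/mol of electronic energy to distort partner B and the electronic interaction energy of -12.8 kcal/mol between them add up to the barrier of 3.9 kcal/mol in electronic energy above the separated molecules at B3LYP-D3(BJ)/def2-SVP in the gas phase. And how high is the free-energy climb? With the saddle point and the minima on both sides kept as optimised at B3LYP-D3(BJ)/def2-SVP, the barrier in free energy (harmonic, 1 M) above the separated molecules in the gas phase comes to 15.1 kcal/mol at B3LYP-D3(BJ)/def2-SVP, 16.6 kcal/mol at M06-2X/6-31G(d), 18.2 kcal/mol at ωB97X-D/def2-SVP, 21.5 kcal/mol at ωB97X-D/def2-TZVP and 19.2 kcal/mol at ωB97M-V/def2-TZVP. The blind forecast of 19.0 kcal/mol for the barrier in free energy (harmonic, 1 M) above the separated molecules at ωB97M-V/def2-TZVP//B3LYP-D3(BJ)/def2-SVP in the gas phase was 0.2 kcal/mol too low, which counts as a hit.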